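`C/[N:1]=[N+:4](\C)[N-:7]c1ccccc1.[CH2:9]=[CH2:2]>>C[N:1]1[N:4](C)[N:7](c2ccccc2)[CH2:2][CH2:9]1`

`C/[N:1]=[N+:4](\C)[N-:7]C.[CH2:9]=[CH2:2]>>C[N:1]1[N:4](C)[N:7](C)[CH2:2][CH2:9]1`

The pair shown is made of two reactions of a single class: from left to right as drawn, a 1,3-dipolar cycloaddition of an azimine to an alkene each time.

One change separates the two drawings: the group on N7 is phenyl in the phenyl member and methyl in the methyl member. Left-hand side, for both members: two molecules. One is the azimine, an open chain N1, N4, N7 with a methyl group on N1 and another on N4, a double bond between N1 and N4, a positive formal charge on N4 and a negative one on N7. The other is the alkene, two methylene ends, C9 and C2, joined by a double bond. Right-hand side: one molecule, a five-membered ring running N1, N4, N7, C2, C9, with no formal charges. New on the right are N1-C9 and N7-C2, one bond at each end of the chain. N1-N4 drops to a single bond, and C9-C2 drops to a single bond. No pair of atoms bonded on the left stands unbonded on the right. The changed group sits directly on N7, an atom that takes a new bond. On the left-hand side it is on the negatively charged end of the chain; on the right-hand side it is on the ring atom bonded to N4 and C2.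

Either member's reaction energy is a difference between the separate, relaxed molecules of the two sides: right-hand side less left-hand side; at neither level is a structure relaxed again: reactants and products stand as optimised at B3LYP-D3(BJ)/def2-SVP; lower means further towards the negative; at 1.0 kcal/mol or less apart, two reaction energies are too close to call; neither the kind of energy nor the medium changes: each number is an electronic reaction energy in the gas phase.

The phenyl member has a reaction energy of -41.6 kcal/mol at B3LYP/def2-SVP, the methyl member one of -26.2 kcal/mol; the difference comes to 15.4 kcal/mol, and the lower value belongs to the phenyl member.

Taken at B3LYP-D3(BJ)/def2-SVP, the reaction energy is -48.4 kcal/mol in the phenyl member's case and -32.4 kcal/mol in the methyl member's: a difference of 16.0 kcal/mol, and the phenyl member lies lower.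

The difference, the methyl member's reaction energy less the phenyl member's, is itself a reaction energy: that of a formal exchange, the methyl member's reaction run forwards and the phenyl member's run backwards.

The step from B3LYP/def2-SVP to B3LYP-D3(BJ)/def2-SVP changes the reaction energy of the phenyl member by -6.8 kcal/mol and that of the methyl member by -6.2 kcal/mol; with its sign, the difference is +15.4 kcal/mol before and +16.0 kcal/mol after the change, 0.6 kcal/mol apart.

Within the class (289 counted pairs from 214 reactions), by size, reaction energies shift by 9.4 kcal/mol in the median and differences change by 0.5 kcal/mol; eight in ten differences change by no more than 1.1 kcal/mol; of 217 pairs with a lower member at B3LYP/def2-SVP, that member is still the lower at B3LYP-D3(BJ)/def2-SVP in 202, the other one in none, and the call is too close in 15; this pair was itself counted.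

For a pair of the class that was not counted, the difference at B3LYP/def2-SVP is kept as the estimate at B3LYP-D3(BJ)/def2-SVP, with 1.1 kcal/mol either way covering eight cases out of ten; of the 217 ranked pairs the ranking survives in 202; one reaction energy alone shifts by 9.4 kcal/mol in the median, at least double the 0.5 kcal/mol of a difference; agreement between the two settings is counted; the accuracy of either level is a separate matter.

Carried over unchanged, this pair's difference would be off by 0.6 kcal/mol, within the 1.1 kcal/mol allowed; at B3LYP/def2-SVP as at B3LYP-D3(BJ)/def2-SVP, the lower reaction energy belongs to the phenyl member.

How often such an estimate holds was counted on some computed cases of the class; for further cases it may hold less often.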